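On seeing `[NH2:5][C:3](=[O:8])[CH:6]=[C:1](N)N` next to `N[C:1](N)([NH2:5])[CH:6]=[C:3]=[O:8]`, the forecaster thought of an amino group hopping along a three-carbon chain. The drawn structures show the same thing to anyone. N5 starts on the carbonyl carbon C3 and ends on C1, the carbon that already carries two amino groups. C6 sits between these two carbons. The C1-N5 bond forms and the C3-N5 bond breaks. C1-C6 drops to a single bond, and C3-C6 rises to a double bond, which leaves a ketene at the end of the chain. With N5 bridging, the atoms C1, C6, C3 and N5 make a four-membered ring at the transition state, and O8 stays outside it.

The forecaster reasoned that the starting material is well stabilised by electron donation from its amino groups through the conjugated chain. It thought that the product would give all of this up and would get nothing back for it. The forecaster judged a four-centre shift of nitrogen to be electronically disfavoured, so the barrier was expected to stand clear of the energy cost of the step itself. Because the step should cost so much energy, the forecaster expected a late transition state. The new bond to C1 should then be fairly well made, while the old bond to C3 should be stretched considerably further. The forecaster argued that the amino groups on C1 would make this carbon a reluctant partner for N5, so that N5 would have to come close before any bonding starts.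

Now to the computed geometry, beginning with the bond that forms. The optimised saddle point has C1-N5 measuring 1.75 Å at the transition state, against C1-N5 measuring 1.48 Å at the product end of the path. On this distance, the blind forecast of 1.75 Å for C1-N5 at the transition state came out exactly right, which counts as a hit. The bond that breaks comes next. It starts with C3-N5 measuring 1.42 Å at the reactant end of the path, and the saddle point shows C3-N5 measuring 1.66 Å at the transition state. The forecast of 1.95 Å for C3-N5 came out 0.29 Å too long. The motion across the top of the barrier belongs to a single imaginary frequency of 287i cm-1, and within it C1-N5 makes up 71% of the stretching of the two forming and breaking bonds in the imaginary mode.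

How far has each bond come? A word on the bookkeeping: bond orders are Wiberg bond orders in the IAO basis and charges are IAO charges, at B3LYP-D3(BJ)/def2-SVP. In the calculation, C1-N5 has made 64% of its change in bond order at the transition state, and C3-N5 has made 39% of its change in bond order. For the pair, the two forming and breaking bonds have made 51% of their change in bond order on average. The carbon chain at that point carries a C1-C6 bond order of 1.02 and a C3-C6 bond order of 1.48. As to where the saddle point lies along the path, the blind forecast that the transition state would be late does not hold: the saddle point is central.

What remains is the height of the climb, and here barriers are counted from the minimum at the reactant end of the path; unless something else is named they are given in electronic energy, in the gas phase, at ωB97M-V/def2-TZVP//B3LYP-D3(BJ)/def2-SVP. The step itself has a reaction energy in electronic energy between the minima at the two ends of the path at ωB97M-V/def2-TZVP//B3LYP-D3(BJ)/def2-SVP in the gas phase that comes to 32.2 kcal/mol. Two other functionals were tried on the same geometries. One gives a barrier of 48.1 kcal/mol in electronic energy above the minimum at the reactant end of the path at B3LYP-D3(BJ)/def2-SVP in the gas phase. The other gives a barrier of 48.0 kcal/mol in electronic energy above the minimum at the reactant end of the path at M06-2X/def2-TZVP//B3LYP-D3(BJ)/def2-SVP in the gas phase. The reference method returns a barrier of 46.3 kcal/mol in electronic energy above the minimum at the reactant end of the path at ωB97M-V/def2-TZVP//B3LYP-D3(BJ)/def2-SVP in the gas phase. For that number, the blind forecast of 55.0 kcal/mol for the barrier in electronic energy above the minimum at the reactant end of the path at ωB97M-V/def2-TZVP//B3LYP-D3(BJ)/def2-SVP in the gas phase came out 8.7 kcal/mol too high.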